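At the reactant end of the path, where no bond has started to change, stands one bicyclic molecule, and the step as drawn takes it to two: `COC(=O)[C:2]1=[CH:7][C@@H:8]2[C@](C)(C(F)(F)F)C[C@H:5]1[O:3][C:4]2=O>>COC(=O)[C:2]1=[CH:5]C[C@@](C)(C(F)(F)F)[CH:8]=[CH:7]1.O=[C:4]=[O:3]`. The step drawn here, read from left to right, is a retro-Diels-Alder loss of carbon dioxide from the bicyclic adduct of a 2-pyrone and an alkene.

What does the reactant look like? Its structure is `COC(=O)[C:2]1=[CH:7][C@H:8]2[C:4](=O)[O:3][C@@H:5]1C[C@@]2(C)C(F)(F)F`. C8 and C5 are the two bridgeheads, and three bridges of two atoms each run between them. One bridge is C7 and C2, joined by a carbon-carbon double bond. Another is the lactone unit, C4 and O3: C4 is bonded to C8 and carries a carbonyl oxygen, and O3 is bonded to C5. The remaining bridge is all carbon: a quaternary carbon bonded to C8 and a methylene group bonded to C5. Each pair of bridges closes a six-membered ring.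

Which groups sit on or next to these atoms? C2 carries the methyl ester group and bears no hydrogen. C7, C8 and C5 each bear one hydrogen. The quaternary carbon next to C8 carries a methyl group and a trifluoromethyl group. The methylene group stands next to C5, and C2 is the other carbon neighbour of C5.

Which bonds break? Two bonds break: C8-C4 and C5-O3. These are the two links between the lactone unit and the bridgeheads. C4, O3 and the carbonyl oxygen leave as carbon dioxide, `O=[C:4]=[O:3]`. In that molecule O3-C4 rises to a double bond.

What becomes of the ring that remains? It is the six-membered carbocycle, and it comes out as `COC(=O)[C:2]1=[CH:5]C[C@@](C)(C(F)(F)F)[CH:8]=[CH:7]1`. C8-C7 rises to a double bond, C2-C5 rises to a double bond, and C7-C2 drops to a single bond. The ring then holds two double bonds, linked through C7-C2. C5 and C8, each bonded to four atoms in the reactant, are each bonded to three in the product. The ester group stays on C2, an inner carbon of the diene. The methyl and trifluoromethyl groups stay on the quaternary carbon, which stands between C8 and the methylene group.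

Energies are electronic, at B3LYP-D3(BJ)/def2-SVP in the gas phase, counted from the minimum at the reactant end of the path; how far a bond has come means the share made of its change in Wiberg bond order between the path's two ends. 31.5 kcal/mol is the barrier, -7.3 kcal/mol the reaction energy. The saddle point has C8-C4 at 1.82 Å (bond order 0.56) and C5-O3 at 2.16 Å (bond order 0.27). On the mean the two breaking bonds have come 55% of their way at the saddle point; the 246 steps of its class computed alike show a median of 54%, eight of ten between 53% and 55%: this step lies at the upper edge of that span, within a point of its end. Cut in two at their median reaction energy, -9.5 kcal/mol, these steps stand so: the more downhill half has its saddle points at a median of 54%, the other half at 54%: within a point of each other: in this class the two halves do not part; this step is of the less downhill half. Beside two other classes computed alike, from the most downhill on, each with its median reaction energy and the median of how far the bonds have come at its saddle points: 3,936 steps of the kind a Diels-Alder reaction: -35.1 kcal/mol, 35%; this step's own class, 246 steps: -9.5 kcal/mol, 54%; 81 steps of the kind a 1,5-electrocyclisation of a vinyldiazo compound to a 3H-pyrazole: -4.2 kcal/mol, 41%. In 0 of every 100 steps of this step's class the bond that stands in C8-C4's place is further along at the saddle point than the one in C5-O3's, in 100 the other way round; in 0 the two are level or no call can be made; in this step C5-O3 is the further along. On a next step of this step's class allow for one point to either side of the class's median: eight of ten or more of its steps lie within that. At the more reliable ωB97M-V/def2-TZVP the median reaction energy for the 1,5-electrocyclisation of a vinyldiazo compound to a 3H-pyrazole would be about -11 kcal/mol in place of -4.2 kcal/mol.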